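`O=[N+]([O-])c1cccc([C:7]([CH:5]=[C:8]=[O:6])=[O:9])c1.C[C:4]#[CH:10]>>C[c:4]1[c:8](=[O:6])[cH:5][c:7](-c2cccc([N+](=O)[O-])c2)[o:9][cH:10]1`

`c1cc([C:7]([CH:5]=[C:8]=[O:6])=[O:9])ccn1.C[C:4]#[CH:10]>>C[c:4]1[c:8](=[O:6])[cH:5][c:7](-c2ccncc2)[o:9][cH:10]1`

The two reactions shown share their class: either one, taken from left to right as drawn, is a [4+2] cycloaddition of an alpha-oxoketene with an alkyne to a 4H-pyran-4-one.

Both the 3-nitrophenyl member and the 4-pyridyl member have the same alkyne on the left-hand side, with a methyl group on C4 and a hydrogen on C10. Beside it stands in each case an alpha-oxoketene, in which C7 carries a double bond to O9 and a single bond to C5, and C5 carries a double bond to the ketene carbon C8, which is doubly bonded to O6. The right-hand side of each reaction is one molecule, with a six-membered ring that runs O9, C7, C5, C8, C4, C10 and back to O9. Every atom of the two left-hand molecules stands in it. Two bonds form, O9-C10 and C8-C4, and these join the alpha-oxoketene to both carbons of the alkyne. O9-C7 drops to a single bond, and C5-C8 drops to a single bond. The triple bond C10-C4 drops to a double bond. C7-C5 rises to a double bond. The one group that differs stands on C7: a 3-nitrophenyl group in the 3-nitrophenyl member, a 4-pyridyl group in the 4-pyridyl member. On the left-hand side it is bound to the carbonyl carbon C7, an atom whose bonds to O9 and C5 change; on the right-hand side it is bound to that same atom, now a ring carbon between O9 and C5.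

The reaction energies compared are electronic ones, for the gas phase; two reaction energies within 1.0 kcal/mol of each other are too close to call; otherwise the more negative one is named as the lower; reactants and products keep the structures optimised at B3LYP-D3(BJ)/def2-SVP, at whichever level their energy is computed; for both members the reaction energy is taken between the separate, relaxed molecules of the two sides, right-hand side less left-hand side.

At B3LYP-D3(BJ)/def2-SVP, -62.0 kcal/mol is computed as the reaction energy of the 3-nitrophenyl member, -63.1 kcal/mol as that of the 4-pyridyl member, so that the 4-pyridyl member lies 1.1 kcal/mol lower.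

The reaction energies at ωB97M-V/def2-TZVP are -55.1 kcal/mol (the 3-nitrophenyl member) and -56.1 kcal/mol (the 4-pyridyl member), 1.0 kcal/mol from each other: no lower member is named.

The difference, the 4-pyridyl member's reaction energy less the 3-nitrophenyl member's, is itself a reaction energy: that of a formal exchange, the 4-pyridyl member's reaction run forwards and the 3-nitrophenyl member's run backwards.

The shifts from B3LYP-D3(BJ)/def2-SVP to ωB97M-V/def2-TZVP are +6.9 kcal/mol (the 3-nitrophenyl member) and +7.0 kcal/mol (the 4-pyridyl member); the difference between the two changes by 0.1 kcal/mol, from -1.1 kcal/mol to -1.0 kcal/mol.

The count for this class covers 333 pairs built from 229 reactions: by size, reaction energies shift by 6.0 kcal/mol in the median and differences change by 0.6 kcal/mol; eight in ten differences change by no more than 1.4 kcal/mol; a lower member is named at B3LYP-D3(BJ)/def2-SVP in 217 pairs; at ωB97M-V/def2-TZVP that member stays lower in 194, gives way in none, and the call is too close in 23; this pair is part of that count.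

If the pair is a new one of this class, take the difference at ωB97M-V/def2-TZVP to be its value at B3LYP-D3(BJ)/def2-SVP: within 1.4 kcal/mol of that value eight times out of ten; the lower member stays the lower in 194 of 217 pairs that can be ranked; for a single reaction energy the median shift is 6.0 kcal/mol, two times the difference's 0.6 kcal/mol or more; the counts compare one setting with the other and give no verdict on either level.

The rule, applied to this pair, misses by 0.1 kcal/mol, within the 1.4 kcal/mol allowed; and a ranking is possible at B3LYP-D3(BJ)/def2-SVP (the 4-pyridyl member lower) but not at ωB97M-V/def2-TZVP.

How often such an estimate holds was counted on some computed cases of the class; for further cases it may hold less often.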